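`Cl[C:9]1=[CH:8][CH:5]=[CH:2]C1.C1COC([CH:3]=[O:4])O1>>Cl[C@:9]12C[C@H:2]([CH:5]=[CH:8]1)[O:4][C@@H:3]2C1OCCO1`

`C[C:9]1=[CH:8][CH:5]=[CH:2]C1.C1COC([CH:3]=[O:4])O1>>C[C@:9]12C[C@H:2]([CH:5]=[CH:8]1)[O:4][C@@H:3]2C1OCCO1`

The pair shown is made of two reactions of a single class: each time, from left to right as drawn, a hetero-Diels-Alder reaction of a diene with a heterodienophile.

One group separates the two reactions: the chloro member carries a chlorine atom on C9 where the methyl member carries a methyl group. On the left-hand side of each reaction stand two molecules. One is a ring of five carbon atoms, with double bonds C9-C8 and C5-C2 and a methylene carbon closing the ring between C2 and C9. The other is an aldehyde, its C3-O4 double bond attached to a saturated five-membered ring that holds two oxygen atoms. On the right-hand side stands one molecule. Two bonds form, C9-C3 and C2-O4, and they close a new ring of six atoms: C9, C8, C5, C2, O4 and C3. C9-C8, C5-C2 and C3-O4 each drop to a single bond, and C8-C5 rises to a double bond. The methylene carbon now bridges C2 and C9 across that new ring. The varied group stands directly on C9, an atom whose bonds change. On the left-hand side C9 is a doubly bonded ring carbon at one end of the diene; on the right-hand side it is joined to C3, C8, the methylene carbon and the varied group.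

Reaction energies are ranked with their signs, the more negative being the lower, and not ranked at 1.0 kcal/mol or less apart; reactants and products keep the structures optimised at B3LYP-D3(BJ)/def2-SVP, at whichever level their energy is computed; only the level changes; the reaction energies stay electronic and in the gas phase; for both members the reaction energy is taken between the separate, relaxed molecules of the two sides, right-hand side less left-hand side.

For the reaction energy at B3LYP-D3(BJ)/def2-SVP the calculation returns -15.7 kcal/mol for the chloro member and -14.5 kcal/mol for the methyl member; the difference comes to 1.2 kcal/mol, and the lower value belongs to the chloro member.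

At ωB97M-V/def2-TZVP the reaction energy of the chloro member is -17.0 kcal/mol and that of the methyl member -16.2 kcal/mol, 0.8 kcal/mol from each other: no lower member is named.

The difference, the methyl member's reaction energy less the chloro member's, is what a formal exchange would cost or give: the methyl member's reaction forwards together with the chloro member's backwards.

Between B3LYP-D3(BJ)/def2-SVP and ωB97M-V/def2-TZVP the shifts in reaction energy are -1.3 kcal/mol for the chloro member, -1.7 kcal/mol for the methyl member; the difference was +1.2 kcal/mol and becomes +0.8 kcal/mol: a change of 0.4 kcal/mol.

From 1,358 reactions of this class 1,499 pairs were formed and counted: this change of level shifts a reaction energy by 1.3 kcal/mol and the difference within a pair by 0.5 kcal/mol, median sizes; in eight pairs out of ten the difference changes by at most 1.3 kcal/mol; ranking is possible at B3LYP-D3(BJ)/def2-SVP for 1,075 pairs: at ωB97M-V/def2-TZVP the ranking comes out the same in 960, opposite in 2, too close to call in 113; the pairs counted for the class include this pair.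

For a pair of the class that was not counted, the difference at ωB97M-V/def2-TZVP can be put equal to the one at B3LYP-D3(BJ)/def2-SVP, a rule that is off by 1.3 kcal/mol or less eight times out of ten; the lower member stays the lower in 960 of 1,075 pairs that can be ranked; a difference changes by 0.5 kcal/mol in the median, a reaction energy on its own shifts by 1.3 kcal/mol: at least twice as much; whether either level is right in itself, these counts do not say.

Held against that rule, this pair's difference changes by 0.4 kcal/mol, within the rule's 1.3 kcal/mol; the ranking that can be given at B3LYP-D3(BJ)/def2-SVP, with the chloro member lower, is too close to call at ωB97M-V/def2-TZVP.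

How often such an estimate holds was counted on some computed cases of the class; for further cases it may hold less often.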